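Which bonds have to be made and broken in `C[S@:2](=O)[O:8][CH2:9][C:4]#[C:7]C1OCCO1>>C[S:2](=O)(=[O:8])[C:7](C1OCCO1)=[C:4]=[CH2:9]`? C7-S2 forms and C9-O8 breaks. The step drawn here, read from left to right, is a [2,3] rearrangement of a propargyl sulfinate to an allenyl sulfone. Look at the reactant, `C[S@:2](=O)[O:8][CH2:9][C:4]#[C:7]C1OCCO1`, and read it from the sulfur outward. What does S2 carry? You find a methyl group, one doubly bound oxygen and the singly bound O8, and as drawn S2 is a stereocentre. O8 is bonded to C9, a methylene carbon, and C9 is joined to C4. C4 and C7 share the triple bond. What sits on the other alkyne carbon? C7 bears a five-membered dioxolane ring, attached through the carbon between its two oxygens. Now the changes beyond the two you began with. O8-S2 rises to a double bond, C4-C9 rises to a double bond, and the triple bond C7-C4 becomes a double bond. Where are the reacting atoms at the saddle point? S2, O8, C9, C4 and C7 form a ring of five atoms there. What is new in the product, `[CH2:9]=[C:4]=[C:7](C1OCCO1)[S:2](C)(=O)=[O:8]`? C7 now bears S2, whose sulfur carries two doubly bound oxygens, and C9 is the methylene end of an allene. Electronic energies in the gas phase, barriers from the reactant at its lowest located minimum; both levels on geometries from B3LYP-D3(BJ)/def2-SVP. -6.7 kcal/mol: by so much this step's barrier moves from B3LYP-D3(BJ)/def2-SVP, 28.2 kcal/mol, to B3LYP-D3(BJ)/def2-TZVP, 21.5 kcal/mol. Computed alike, 85 steps of its class show a median move of -6.2 kcal/mol; eight of ten are found in the span from -7.2 kcal/mol to -5.6 kcal/mol: this step lies inside that span. For a next step of this class computed alike: add the class's median to the barrier at B3LYP-D3(BJ)/def2-SVP and allow for 1.0 kcal/mol: in eight of ten or more of these steps the sum lay that near the barrier at B3LYP-D3(BJ)/def2-TZVP. This step's own barriers, 28.2 kcal/mol at B3LYP-D3(BJ)/def2-SVP and 21.5 kcal/mol at B3LYP-D3(BJ)/def2-TZVP, differ by 6.7 kcal/mol; the sum with the median is 22.0 kcal/mol, 0.5 kcal/mol the distance left: within the allowance. This step belongs to the 85 steps counted.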